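I look at the groups on the reacting atoms. I take the 2-thienyl member as drawn: `[CH2:4]=[O+:2][O-:7].c1csc([CH:1]=[CH2:9])c1>>c1csc([C@@H:1]2[CH2:4][O:2][O:7][CH2:9]2)c1`. C1 carries the 2-thienyl ring. C9, its neighbour, carries hydrogens and no group. The partner `[CH2:4]=[O+:2][O-:7]` brings C4, O2 and O7. The other member swaps `[CH2:9]=[CH:1]c1cccs1` for `[CH2:9]=[CH:1]C(C)(C)C`, with a tert-butyl group on C1. That is the one change, and it sits right on an atom that gains a bond. I commit to the bonds now. C4-C1 forms. O7-C9 forms. The ring then runs C1, C4, O2, O7, C9. I follow the exo transition state in both members.

Before any number, I set down what the forecaster reasoned from these structures. The forecaster pictured electron density flowing from the alkene into the other partner. It reasoned that positive character would build on C1. The forecaster argued that a 2-thienyl ring on C1 would stabilize that charge through conjugation. It thought the tert-butyl group would give no such conjugation. The forecaster concluded that the 2-thienyl member would have the lower barrier. It guessed a figure for the gap as well.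

In the calculation, the level is ωB97M-V/def2-TZVP//B3LYP-D3(BJ)/def2-SVP in the gas phase and the energies are given in electronic energy, unless something else is named; a barrier is counted from the separated molecules. The blind forecast that the 2-thienyl member would have the lower barrier holds: the barrier in electronic energy above the separated molecules at ωB97M-V/def2-TZVP//B3LYP-D3(BJ)/def2-SVP in the gas phase for the 2-thienyl member, -2.6 kcal/mol, is lower than that for the tert-butyl member, -0.2 kcal/mol. On the size of the gap, the blind forecast of 2.5 kcal/mol for the gap by which the 2-thienyl member would lie below the other, both barriers taken in electronic energy above the separated molecules at ωB97M-V/def2-TZVP//B3LYP-D3(BJ)/def2-SVP in the gas phase, came out 0.1 kcal/mol too large, which counts as a hit. From the tert-butyl group to the 2-thienyl ring on C1, the barrier in electronic energy above the separated molecules at ωB97M-V/def2-TZVP//B3LYP-D3(BJ)/def2-SVP in the gas phase of the 2-thienyl member lies 2.4 kcal/mol below that of the tert-butyl member.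

Now I go to the transition states. Charges are IAO charges and bond orders are Wiberg bond orders in the IAO basis, at B3LYP-D3(BJ)/def2-SVP. The transition state is early in both members. The group sits on C1. The bond to ask about is C4-C1. I read C4-C1 measuring 2.48 Å at the transition state of the 2-thienyl member, beside C4-C1 measuring 2.45 Å at the transition state of the tert-butyl member.

Now the other new bond, at the methylene end. O7-C9 at the transition state of the 2-thienyl member, 2.28 Å, is shorter than that bond at the transition state of the tert-butyl member, 2.38 Å. How evenly do the two new bonds come along in each member? At the transition state of the 2-thienyl member, O7-C9 and C4-C1 are about equally far along, and at the transition state of the tert-butyl member, C4-C1 and O7-C9 are about equally far along.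

What charge sits on the methylene carbon? The calculation has C9 with a charge of -0.20 e at the transition state of the 2-thienyl member, beside C9 with a charge of -0.22 e at the transition state of the tert-butyl member. For the other reacting atoms, the two members are about the same in the charge on C4, the charge on O7 and the charge on C1, all at the transition state.

Now the end of the step. Where does each member land? The reaction energy in electronic energy between the separate, relaxed molecules of the two sides at ωB97M-V/def2-TZVP//B3LYP-D3(BJ)/def2-SVP in the gas phase for the tert-butyl member, -70.0 kcal/mol, is lower than that for the 2-thienyl member, -67.7 kcal/mol.

I come back to the one distance that stood apart. Does the barrier go along with the O7-C9 distance in this pair?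

In this pair the lower barrier in electronic energy above the separated molecules at ωB97M-V/def2-TZVP//B3LYP-D3(BJ)/def2-SVP in the gas phase goes with the shorter O7-C9 distance at the transition state.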